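`c1ccc([N+:7](=[CH2:3])[O-:8])cc1.N#C[C:2](C#N)=[CH2:6]`

How high is the barrier when these two molecules close a ring, and how firmly does that one number stand?

Start with the ring of five reacting atoms at the saddle point: C3, N7 and O8 of one molecule and C2 and C6 of the other, in the reaction `c1ccc([N+:7](=[CH2:3])[O-:8])cc1.N#C[C:2](C#N)=[CH2:6]>>N#C[C:2]1(C#N)[O:8][N:7](c2ccccc2)[CH2:3][CH2:6]1`. Take the two structures one at a time. In `[CH2:3]=[N+:7]([O-:8])c1ccccc1` a methylene carbon, C3, is doubly bonded to N7, which carries a phenyl group and a formal positive charge. N7 is singly bonded to O8, which carries a formal negative charge. So C3, N7 and O8 make a chain with a carbon at one end and an oxygen at the other. In `[CH2:6]=[C:2](C#N)C#N` a double bond joins C2 and C6; C2 carries both cyano groups, and C6 is a methylene end that bears hydrogen alone.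

Now read the product, `N#C[C:2]1(C#N)[CH2:6][CH2:3][N:7](c2ccccc2)[O:8]1`. Its drawn ring has five members: walking round it, one passes O8, N7, C3, C6 and C2, and then returns to O8. The formal charges are gone, and C2 now has four neighbours, none of them hydrogen.

Which bonds must change to get there? C3-C6 forms, joining the carbon end of the chain to the methylene end of the double bond. O8-C2 forms, joining the oxygen end of the chain to the carbon with the cyano groups. C3-N7 drops to a single bond, and C6-C2 drops to a single bond. N7-O8 is drawn single on both sides.

What does it take to reach that saddle point?

No structure was relaxed in a solvent: each number there rests on single points at the gas-phase geometries and is set against the gas phase; energies are electronic, at B3LYP-D3(BJ)/def2-SVP, the barrier counted from the complex of the two partners; 0.5 kcal/mol or less counts as about the same. The calculation finds a barrier of 4.1 kcal/mol in the gas phase. This is the step that links C3 to C6 and O8 to C2. For acetonitrile, the conductor-like model lowers the barrier by 1.2 kcal/mol; SMD lowers it by 2.0 kcal/mol. For toluene, the conductor-like model lowers the barrier by 0.7 kcal/mol; SMD lowers it by 1.1 kcal/mol. Acetonitrile and toluene leave the barrier about where the other does, 0.5 kcal/mol apart, both in the conductor-like model. The phenyl group on N7 and both cyano groups on C2 stay bonded where they are drawn, from the reactants to the product. By charge is meant the IAO charge. The labelled atoms are the methylene carbon C3, N7 with its phenyl group, O8, the methylene carbon C6 and C2 with its two cyano groups; at them C3-C6 forms, O8-C2 forms, C3-N7 drops to a single bond and C6-C2 drops to a single bond, while N7-O8 joins two of them, drawn single on both sides. Signs aside, the labelled atoms bear 0.13 e less charge at the transition state than at the reactant end of the path. Take 100 steps computed alike whose labelled atoms bear over 0.10 e less charge, signs aside, at the transition state: acetonitrile in the conductor-like model lowers the barrier in 31 of them, leaves it about the same in 36 and raises it in 33; this step is among the 31 with the lower barrier; in SMD acetonitrile lowers this step's barrier.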